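`CC(C)[C:4]#[C:5][CH2:2][O:8][S@:3](C)=O`

Which groups sit at the reacting atoms of this step, and which bonds change between them?

Read the drawing starting from the isopropyl group on C4 and the methyl group on S3: `CC(C)[C:4]#[C:5][CH2:2][O:8][S@:3](C)=O>>CC(C)[C:4](=[C:5]=[CH2:2])[S@@:3](C)(=O)=[O:8]`. As drawn, from left to right, this step is a [2,3] rearrangement of a propargyl sulfinate to an allenyl sulfone.

In the reactant, C4 and C5 share a triple bond, and C5 carries the methylene carbon C2. C2 is bonded to O8, and O8 is bonded to S3, a sulfur drawn as a stereocentre that also bears a doubly bonded oxygen. The product is an allene with its methylene end at C2, and with both the isopropyl group and the sulfonyl sulfur on C4; S3 there bears two doubly bonded oxygens. Between these two structures, C4-S3 forms as a new bond and C2-O8 breaks. C5-C2 rises to a double bond, O8-S3 rises to a double bond, and C4-C5 drops to a double bond. At the saddle point the reacting atoms form a ring of five atoms.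

Each barrier stands above the reactant at its lowest located minimum; every barrier here is an electronic energy at B3LYP-D3(BJ)/def2-SVP; a solvent model enters by single points alone, on the geometries optimised in the gas phase. For this step the calculation gives a barrier of 33.6 kcal/mol in the gas phase and of 32.5 kcal/mol in a conductor-like polarizable continuum model of toluene: a change of -1.1 kcal/mol. Looking at all 79 counted steps of this class, a median shift of -1.0 kcal/mol is found, and a span of -1.6 kcal/mol to -0.7 kcal/mol for eight of ten; this step is one of the counted; it lies within that span. Turning to a further step of this class, the estimate of the barrier in the conductor-like model of toluene is the value in the gas phase less 1.0 kcal/mol, plus or minus 0.6 kcal/mol, the span's greatest distance from the median; that margin is on the change of medium alone; the margin of this class is larger than half of its median shift (0.6 kcal/mol against 1.0 kcal/mol): in eight of ten counted steps the barrier shifts the same way, by -1.6 kcal/mol at one end and -0.7 kcal/mol at the other. Worked through for this step, 33.6 kcal/mol less 1.0 kcal/mol equals 32.6 kcal/mol; the calculation in the conductor-like model of toluene gives 32.5 kcal/mol; the two lie 0.1 kcal/mol apart, inside the margin; with nothing taken off the gap would be 1.1 kcal/mol.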